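In `Cl[C:9]1=[CH:7][CH:12]=[CH:3][CH2:4][CH2:1]1.CN1C(=O)[CH:11]=[CH:2]C1=O>>Cl[c:9]1[cH:7][cH:12][cH:3][cH:4][cH:1]1.CN1C(=O)[CH2:11][CH2:2]C1=O`, the bonds H4-C11 and H1-C2 have to form, and the bonds H4-C4 and C1-H1 have to break. The step drawn here, read from left to right, is a transfer of two hydrogens from a dihydroarene to an alkene, drawn as one step. The two hydrogens leave the neighbouring ring carbons C4 and C1 of `Cl[C:9]1=[CH:7][CH:12]=[CH:3][CH2:4][CH2:1]1` and arrive on the neighbouring alkene carbons C11 and C2 of `CN1C(=O)[CH:11]=[CH:2]C1=O`. The chlorine stays on C9 throughout. The six-membered ring ends as the ring of `Clc1ccccc1`, and C11-C2 drops to a single bond in `CN1C(=O)CCC1=O`.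

How high is the saddle point between these two ends? What becomes of that number when the kind of energy changes, when the level changes, and when a solvent continuum is added?

For this discussion, what follows is electronic energy at ωB97M-V/def2-TZVP on geometries from B3LYP-D3(BJ)/def2-SVP in the gas phase wherever nothing else is named, with each barrier counted from the separated molecules. The calculation finds a barrier of 27.5 kcal/mol in electronic energy above the separated molecules at ωB97M-V/def2-TZVP//B3LYP-D3(BJ)/def2-SVP in the gas phase. With zero-point energy included, the saddle point stands at a barrier of 24.0 kcal/mol in electronic energy with zero-point energy above the separated molecules at ωB97M-V/def2-TZVP//B3LYP-D3(BJ)/def2-SVP in the gas phase. Enthalpy comes next, with a barrier of 23.6 kcal/mol in enthalpy above the separated molecules at ωB97M-V/def2-TZVP//B3LYP-D3(BJ)/def2-SVP in the gas phase. The harmonic free energy gives a barrier of 36.5 kcal/mol in free energy (harmonic, 1 atm) above the separated molecules at ωB97M-V/def2-TZVP//B3LYP-D3(BJ)/def2-SVP in the gas phase. The treatment of the low modes brings a barrier of 37.9 kcal/mol in free energy (low modes after Grimme, 1 atm) above the separated molecules at ωB97M-V/def2-TZVP//B3LYP-D3(BJ)/def2-SVP in the gas phase. A standard state is the reference concentration or pressure at which each species is taken when its free energy is stated. Referred to the other standard state, the harmonic treatment comes to a barrier of 34.6 kcal/mol in free energy (harmonic, 1 M) above the separated molecules at ωB97M-V/def2-TZVP//B3LYP-D3(BJ)/def2-SVP in the gas phase. On the same footing, the low-mode treatment comes to a barrier of 36.0 kcal/mol in free energy (low modes after Grimme, 1 M) above the separated molecules at ωB97M-V/def2-TZVP//B3LYP-D3(BJ)/def2-SVP in the gas phase.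

The geometries now stay as they are, and only the method of the energy evaluation varies. In the calculation, on the geometries optimised at B3LYP-D3(BJ)/def2-SVP, the saddle point's and those of the minima on both sides, the barrier in electronic energy above the separated molecules in the gas phase comes to 15.8 kcal/mol at B3LYP-D3(BJ)/def2-SVP, 18.6 kcal/mol at B3LYP-D3(BJ)/6-31G(d), 20.5 kcal/mol at B3LYP-D3(BJ)/def2-TZVP, 24.9 kcal/mol at ωB97X-D/def2-TZVP and 27.5 kcal/mol at ωB97M-V/def2-TZVP. Set against the geometry's own level, going from B3LYP-D3(BJ)/def2-SVP to B3LYP-D3(BJ)/6-31G(d)//B3LYP-D3(BJ)/def2-SVP, in electronic energy in the gas phase, raises the barrier, counted from the separated molecules, by 2.8 kcal/mol. In the same comparison, going from B3LYP-D3(BJ)/def2-SVP to B3LYP-D3(BJ)/def2-TZVP//B3LYP-D3(BJ)/def2-SVP, in electronic energy in the gas phase, raises the barrier, counted from the separated molecules, by 4.7 kcal/mol. The third comparison runs the same way: going from B3LYP-D3(BJ)/def2-SVP to ωB97X-D/def2-TZVP//B3LYP-D3(BJ)/def2-SVP, in electronic energy in the gas phase, raises the barrier, counted from the separated molecules, by 9.1 kcal/mol.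

The solvent continuum enters last. For the first model of acetonitrile, going from the gas phase to a conductor-like polarizable continuum model of acetonitrile at B3LYP-D3(BJ)/def2-SVP, in electronic energy, moves the barrier, counted from the separated molecules, by 0.9 kcal/mol, which counts as about the same. For the second, going from the gas phase to the SMD (solvation model based on density) continuum model of acetonitrile at B3LYP-D3(BJ)/def2-SVP, in electronic energy, moves the barrier, counted from the separated molecules, by 0.0 kcal/mol, which counts as about the same. With toluene as the continuum, going from the gas phase to a conductor-like polarizable continuum model of toluene at B3LYP-D3(BJ)/def2-SVP, in electronic energy, moves the barrier, counted from the separated molecules, by 0.4 kcal/mol, which counts as about the same. The second model of toluene completes the comparison: going from the gas phase to the SMD (solvation model based on density) continuum model of toluene at B3LYP-D3(BJ)/def2-SVP, in electronic energy, raises the barrier, counted from the separated molecules, by 1.3 kcal/mol.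

Where does the step lead? The path has a reaction energy of -42.0 kcal/mol in electronic energy between the minima at the two ends of the path at B3LYP-D3(BJ)/def2-SVP in the gas phase. It also has a reaction energy of -41.5 kcal/mol in electronic energy between the minima at the two ends of the path at ωB97M-V/def2-TZVP//B3LYP-D3(BJ)/def2-SVP in the gas phase.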